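What has to be known before a barrier means anything? The ring in which the bonds change, to begin with, and the drawn reaction holds it: `CC(C)[N:8]=[N+:5]=[N-:1].FC(F)(F)OC[C:4]#[CH:6]>>CC(C)[n:8]1[n:5][n:1][c:4](COC(F)(F)F)[cH:6]1`. As drawn, from left to right, this step is a 1,3-dipolar cycloaddition of an azide to an alkyne. At the saddle point the reacting atoms form a ring of five atoms: N8, N5 and N1 from the azide, C4 and C6 from the alkyne. Which end meets which? The drawn product answers that. N8, which carries the isopropyl group, is bonded to C6, the carbon with the hydrogen. N1 is bonded to C4, the carbon with the side chain that ends in the trifluoromethyl group. Two bonds form: N8-C6 and N1-C4.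

Where was this saddle point located? It was optimised at B3LYP-D3(BJ)/def2-SVP, along with the minima on both sides, and every other level here is a single point on those geometries. Two questions stay open: how high is the barrier, and how far does that number differ from level to level?

An energy needs its terms stated: barriers are counted from the separated molecules; unless something else is named they are given in electronic energy, in the gas phase, at B3LYP-D3(BJ)/def2-SVP. On the geometry's own level, the calculation gives an 11.0 kcal/mol barrier at B3LYP-D3(BJ)/def2-SVP in the gas phase, in electronic energy, above the separated molecules. And the step as a whole? It comes to a -78.1 kcal/mol reaction energy at B3LYP-D3(BJ)/def2-SVP in the gas phase, in electronic energy, between the separate, relaxed molecules of the two sides.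

The sceptic now asks for a second opinion, beginning with B3LYP/def2-SVP. Here the saddle point stands at a 16.6 kcal/mol barrier at B3LYP/def2-SVP//B3LYP-D3(BJ)/def2-SVP in the gas phase, in electronic energy, above the separated molecules. For the whole step there is a -72.3 kcal/mol reaction energy at B3LYP/def2-SVP//B3LYP-D3(BJ)/def2-SVP in the gas phase, in electronic energy, between the separate, relaxed molecules of the two sides. What is the shift? From B3LYP-D3(BJ)/def2-SVP to B3LYP/def2-SVP//B3LYP-D3(BJ)/def2-SVP the barrier, counted from the separated molecules, rises by 5.6 kcal/mol; both barriers are in electronic energy in the gas phase.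

Next comes ωB97X-D/def2-SVP, on the same basis set. What does this level say of the saddle point? The answer is a 14.6 kcal/mol barrier at ωB97X-D/def2-SVP//B3LYP-D3(BJ)/def2-SVP in the gas phase, in electronic energy, above the separated molecules. The step as a whole comes out as a -85.5 kcal/mol reaction energy at ωB97X-D/def2-SVP//B3LYP-D3(BJ)/def2-SVP in the gas phase, in electronic energy, between the separate, relaxed molecules of the two sides. From B3LYP-D3(BJ)/def2-SVP to ωB97X-D/def2-SVP//B3LYP-D3(BJ)/def2-SVP the barrier, counted from the separated molecules, rises by 3.6 kcal/mol; both barriers are in electronic energy in the gas phase.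

What happens when the basis set is exchanged? With ωB97X-D/6-311+G(d,p) on the same geometries, the calculation yields a 16.3 kcal/mol barrier at ωB97X-D/6-311+G(d,p)//B3LYP-D3(BJ)/def2-SVP in the gas phase, in electronic energy, above the separated molecules. Over the whole step it yields a -79.3 kcal/mol reaction energy at ωB97X-D/6-311+G(d,p)//B3LYP-D3(BJ)/def2-SVP in the gas phase, in electronic energy, between the separate, relaxed molecules of the two sides. From B3LYP-D3(BJ)/def2-SVP to ωB97X-D/6-311+G(d,p)//B3LYP-D3(BJ)/def2-SVP the barrier, counted from the separated molecules, rises by 5.3 kcal/mol; both barriers are in electronic energy in the gas phase.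

One functional remains to be asked, on two basis sets. The reading from M06-2X/6-311+G(d,p) is a 16.3 kcal/mol barrier at M06-2X/6-311+G(d,p)//B3LYP-D3(BJ)/def2-SVP in the gas phase, in electronic energy, above the separated molecules. Its figure for the whole step is a -77.4 kcal/mol reaction energy at M06-2X/6-311+G(d,p)//B3LYP-D3(BJ)/def2-SVP in the gas phase, in electronic energy, between the separate, relaxed molecules of the two sides. From B3LYP-D3(BJ)/def2-SVP to M06-2X/6-311+G(d,p)//B3LYP-D3(BJ)/def2-SVP the barrier, counted from the separated molecules, rises by 5.3 kcal/mol; both barriers are in electronic energy in the gas phase.

Then there is the final entry, M06-2X/def2-TZVP. What stands there? The saddle point lies at an 18.9 kcal/mol barrier at M06-2X/def2-TZVP//B3LYP-D3(BJ)/def2-SVP in the gas phase, in electronic energy, above the separated molecules. The whole step amounts to a -74.5 kcal/mol reaction energy at M06-2X/def2-TZVP//B3LYP-D3(BJ)/def2-SVP in the gas phase, in electronic energy, between the separate, relaxed molecules of the two sides. From B3LYP-D3(BJ)/def2-SVP to M06-2X/def2-TZVP//B3LYP-D3(BJ)/def2-SVP the barrier, counted from the separated molecules, rises by 7.9 kcal/mol; both barriers are in electronic energy in the gas phase.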